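`FC(F)(F)[C@@H]1C[C@@H:8]2[N:4]=[N:5][C@H:9]1[CH:2]=[N:1]2>>FC(F)(F)[C@@H]1C[CH:8]=[N:1][CH:2]=[CH:9]1.[N:5]#[N:4]`

`CC(C)(C)[C@H]1C[C@H:8]2[N:4]=[N:5][C@@H:9]1[CH:2]=[N:1]2>>CC(C)(C)[C@H]1C[CH:8]=[N:1][CH:2]=[CH:9]1.[N:5]#[N:4]`

The pair shown is made of two reactions of a single class: each time, from left to right as drawn, a retro-Diels-Alder loss of dinitrogen from the bridged adduct of an azine and an alkene or allene.

The trifluoromethyl member and the tert-butyl member share one framework of labelled atoms. On the left-hand side of each stands a single bridged bicyclic molecule, with three bridges of two atoms each between two bridgehead carbons. On the right-hand side stand a six-membered ring holding one nitrogen atom and a separate molecule of dinitrogen. The bridgeheads are C8 and C9. One bridge runs from C8 through N4 and N5 to C9, a second from C8 through N1 and C2 to C9, and the third from C8 through a methylene carbon and a substituted ring carbon to C9. The two bonds C9-N5 and N4-C8 break, which frees N4 and N5 as dinitrogen. N5-N4 rises to a triple bond, C9-C2 and C8-N1 each rise to a double bond, and N1-C2 drops to a single bond. The one changed group stands on the unlabelled substituted ring carbon: trifluoromethyl in the trifluoromethyl member, tert-butyl in the tert-butyl member. On both sides of each reaction, that ring carbon is bonded directly to C9, which places the group next to an atom whose bonds change.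

Structures are not part of the comparison: reactants and products are the gas-phase ones in both media; either member's reaction energy is a difference between the separate, relaxed molecules of the two sides: right-hand side less left-hand side; lower means more negative or less positive, and a lower member is named only where the two differ by more than 1.0 kcal/mol; what is compared throughout is the electronic reaction energy at B3LYP-D3(BJ)/def2-SVP. In the gas phase the trifluoromethyl member shows a reaction energy of -32.7 kcal/mol, the tert-butyl member one of -30.8 kcal/mol; the trifluoromethyl member's reaction energy is the lower of the two, by 1.9 kcal/mol. In a conductor-like polarizable continuum model of acetonitrile the reaction energy of the trifluoromethyl member is -29.5 kcal/mol and that of the tert-butyl member -28.0 kcal/mol; the two differ by 1.5 kcal/mol, with the trifluoromethyl member the lower. On paper, the tert-butyl member's reaction forwards and the trifluoromethyl member's backwards add up to an exchange, whose energy is the tert-butyl member's reaction energy less the trifluoromethyl member's. From the gas phase to the conductor-like model of acetonitrile, +3.2 kcal/mol is the shift of the trifluoromethyl member's reaction energy and +2.8 kcal/mol that of the tert-butyl member's; the difference was +1.9 kcal/mol and becomes +1.5 kcal/mol: a change of 0.4 kcal/mol. The count for this class covers 416 pairs built from 385 reactions: signs aside, the median is 2.4 kcal/mol for a reaction energy's shift and 0.3 kcal/mol for a difference's change, and 0.7 kcal/mol bounds the change in eight pairs out of ten; a lower member is named in the gas phase in 191 pairs; in the conductor-like model of acetonitrile that member stays lower in 157, gives way in none, and the call is too close in 34; this pair is one of the pairs counted for the class. Given a further pair from this class, no correction is applied: the difference in the gas phase is taken over in the conductor-like model of acetonitrile, and eight times out of ten that misses by 0.7 kcal/mol or less; the ranking is kept in 157 of 191 ranked pairs; for a single reaction energy the median shift is 2.4 kcal/mol: at least twice a difference's 0.3 kcal/mol; the counts compare one setting with the other and give no verdict on the continuum model. This pair: a change of 0.4 kcal/mol in the difference, within the 0.7 kcal/mol that covers eight pairs in ten; the ranking is the same both times: the trifluoromethyl member lies lower in the gas phase and in the conductor-like model of acetonitrile.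

How often such an estimate holds was counted on some computed cases of the class; for further cases it may hold less often.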